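`C1CC1[N+:8](=[CH2:7])[O-:4].c1coc([C:3]#[N:1])n1>>c1coc([C:3]2=[N:1][CH2:7][N:8](C3CC3)[O:4]2)n1`

`C1CC1[N+:8](=[CH2:7])[O-:4].FC(F)(F)[C:3]#[N:1]>>FC(F)(F)[C:3]1=[N:1][CH2:7][N:8](C2CC2)[O:4]1`

As drawn, from left to right, either reaction is a 1,3-dipolar cycloaddition of a nitrone to a cyano group.

One change separates the oxazol-2-yl member from the trifluoromethyl member: the group on C3. In the oxazol-2-yl member, that group is a five-membered ring of three carbons, one oxygen and one nitrogen, joined to C3 through the ring carbon that lies between its oxygen and its nitrogen. In the trifluoromethyl member, it is one carbon bearing three fluorines. C3 is the cyano carbon, triple-bonded to N1. In both members, the group stands directly on this reacting atom.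

The nitrone is the same molecule in both members. N8 carries a cyclopropyl ring and the formal positive charge, is double-bonded to the methylene carbon C7 and is single-bonded to O4, which carries the formal negative charge.

Two bonds form in each member: C7-N1 and O4-C3. No bond breaks as drawn. The C7-N8 double bond drops to a single bond, and the N1-C3 triple bond drops to a double bond.

Each product is a neutral five-membered ring, running C3, N1, C7, N8, O4 and closing back on C3. The double bond stays between C3 and N1, the cyclopropyl ring stays on N8, and the varied group stays on C3.

Both members' barriers are counted from the separated molecules; which barrier is the lower is said only for gaps over 1.0 kcal/mol; the barriers are given at B3LYP-D3(BJ)/def2-SVP, in the gas phase, all of them; both kinds of energy are computed on one set of geometries, optimised at B3LYP-D3(BJ)/def2-SVP, with the harmonic frequencies from there; the free energies are for 298.15 K, each molecule taken as an ideal gas at 1 atm; two freely moving molecules have become one body at the saddle point, which trades translation and rotation for vibration, and the free energy counts this trade where the electronic energy does not.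

The oxazol-2-yl member comes to a barrier of 9.5 kcal/mol in electronic energy, the trifluoromethyl member to one of 3.2 kcal/mol, a gap of 6.3 kcal/mol with the trifluoromethyl member as the lower.

In free energy one finds a barrier of 22.9 kcal/mol for the oxazol-2-yl member and of 16.9 kcal/mol for the trifluoromethyl member: the trifluoromethyl member has the lower barrier, by 6.0 kcal/mol.

With the change of the kind of energy the oxazol-2-yl member's barrier moves by +13.4 kcal/mol and the trifluoromethyl member's by +13.7 kcal/mol: the gap (the trifluoromethyl member's barrier less the oxazol-2-yl member's) goes from -6.3 kcal/mol to -6.0 kcal/mol and so moves by 0.3 kcal/mol.

Over 36 counted pairs, made of 31 reactions of this class, barriers move by 14.0 kcal/mol in the median, gaps by 0.3 kcal/mol, each taken without its sign; in eight of ten pairs the gap moves by 0.6 kcal/mol at most; where the gap is called in electronic energy, in 26 pairs, the order holds in free energy in 25, turns in none and is too close to call in 1; this pair is among those counted.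

Should a further pair of this class come up, the estimate of the gap in free energy is the gap in electronic energy, to within 0.6 kcal/mol in eight cases of ten; a barrier by itself moves by 14.0 kcal/mol in the median, at least twice as far as a gap (0.3 kcal/mol); what is counted is what the change of the kind of energy does to a pair's gap, not the error of the harmonic treatment.

The gap of this pair moves by 0.3 kcal/mol, which lies within the 0.6 kcal/mol that covers eight cases of ten; and the order stands: the lower barrier is the trifluoromethyl member's in electronic energy and in free energy.

How often such an estimate holds was counted on some computed cases of the class; for further cases it may hold less often.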